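As someone who makes rings like these, I start at the reactant end of the path, with the two molecules as drawn: `CC1(C)CC(=O)[N-:9]/[N+:4]1=[CH:1]/C.C[CH:2]=[O:3]>>CC1(C)CC(=O)[N:9]2[N:4]1[C@@H:1](C)[O:3][C@@H:2]2C`. The step drawn here, read from left to right, is a 1,3-dipolar cycloaddition of an azomethine imine to a carbonyl group.

The left-hand molecule is built on a five-membered ring that holds two neighbouring nitrogens, a carbonyl group, a methylene and a carbon with two methyl groups. N4 carries the formal positive charge and is double-bonded to C1, which bears one methyl group and one hydrogen. N9 carries the formal negative charge and is attached to the ring carbonyl carbon. The other molecule is acetaldehyde, with C2 as its carbonyl carbon and O3 as its oxygen.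

Now read the labels across the arrow. Two bonds form, C1-O3 and N9-C2. The pairing can be read straight off the drawing: the ring nitrogen N9 ends up on the carbonyl carbon C2, and the carbonyl oxygen O3 ends up on C1. C1-N4 drops to a single bond, and O3-C2 drops to a single bond too. On the right the formal charges on N4 and N9 are gone, and the product has a second ring, made up of N9, N4, C1, O3 and C2. C1 keeps its methyl group and hydrogen, and C2 keeps its own. The gem-dimethyl carbon, the methylene and the ring carbonyl group come across untouched. The path followed here is the exo one.

What follows is electronic energy at B3LYP-D3(BJ)/def2-SVP in the gas phase, with each barrier counted from the complex of the two partners, wherever nothing else is named. Also, by bond order is meant the Wiberg bond order in the IAO basis.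

Look at the atom pairs that have to meet, C1 with O3 and N9 with C2. 24% of the way along the stretch of the path in which the bonds change, the electronic energy at B3LYP-D3(BJ)/def2-SVP in the gas phase lies 3.5 kcal/mol above the complex of the two partners; C1-O3 measures 2.42 Å (bond order 0.08), N9-C2 measures 2.29 Å (0.17).

Where does the transition state lie? The transition state comes at 59% of the stretch of the path in which the bonds change. How far have the forming bonds C1-O3 and N9-C2 come there? At the transition state the two forming bonds stand, on average, at 42% of their change in bond order; under 40% counts as early and over 60% as late, so it is central; the per cent of the stretch measures something else, the place on the way. What does the climb to that point cost? The calculation gives an 8.9 kcal/mol barrier at B3LYP-D3(BJ)/def2-SVP in the gas phase, in electronic energy, above the complex of the two partners. Beside that stands an 8.3 kcal/mol barrier at ωB97M-V/def2-TZVP//B3LYP-D3(BJ)/def2-SVP in the gas phase, in electronic energy, above the complex of the two partners.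

Back to C1-O3 and N9-C2, now on the far side of the transition state. 76% of the way along the stretch of the path in which the bonds change, the electronic energy at B3LYP-D3(BJ)/def2-SVP in the gas phase lies 5.0 kcal/mol above the complex of the two partners; C1-O3 measures 1.85 Å (bond order 0.54), N9-C2 measures 1.69 Å (0.72). The path goes on beyond the point at 76% of that stretch: the energy there is still 19.2 kcal/mol above the minimum at the product end of the path. For the step as drawn the calculation arrives at a reaction energy of -14.2 kcal/mol at B3LYP-D3(BJ)/def2-SVP in the gas phase, in electronic energy, between the minima at the two ends of the path.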